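A: What must happen to `[H]/N=C\OC/C(C)=C\N` for the formimidate carbon to sit on the enamine carbon, as it does in `[H]/N=C\C(N)C1(C)CO1`?

B: Show me the labels.

A: `[H]/N=[CH:8]\[O:6]C/[C:2](C)=[CH:9]\N>>[H]/N=[CH:8]\[CH:9](N)[C:2]1(C)C[O:6]1`. In the reactant O6 is bonded to C8, the imine carbon, and to a methylene group. That methylene group is bonded to C2, which bears a methyl group and is double-bonded to C9. C9 bears the amino group.

B: And in the product?

A: C8-C9 forms and C2-O6 forms, while C8-O6 breaks. C2-C9 drops to a single bond. O6, C2 and the methylene carbon then make a three-membered ring, an epoxide.

B: So the reacting atoms C8, O6, C2 and C9 close a ring of four at the saddle point. How do the distances in it look?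

A: The calculation gives 1.96 Å for C8-C9 and 2.18 Å for C2-O6 and 2.31 Å for C8-O6 at the transition state.

B: Lengths alone do not tell me how far each bond has changed. What do you count with?

A: Bond orders: the charges are IAO charges and the bond orders are of Wiberg's kind, in the IAO basis, at B3LYP-D3(BJ)/def2-SVP on the data set's geometries.

B: Which of the three bonds has changed by the largest share?

A: Take the breaking bond beside the carbon-carbon bond: at the transition state, C8-O6 is further along than C8-C9. In shares, C8-O6 has made 83% of its change in bond order at the transition state, and C8-C9 has made 42% of its change in bond order.

B: And the epoxide closure?

A: On that bond, C2-O6 has made 17% of its change in bond order. At the transition state, C2-O6 is less advanced than C8-C9.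

B: Then O6 holds on to two carbons by small bond orders. What charge does it carry?

A: The calculation puts -0.64 e on O6 at the transition state, with 0.13 e on C8 and 0.11 e on C2.

B: What remains of the double bond?

A: The calculation finds C2-C9 with a bond order of 1.28.

B: Does the saddle point look like the reactant or like the product?

A: On average, the three forming and breaking bonds have made 48% of their change in bond order on average at the transition state, and this is a central transition state. How evenly the bonds change is given by a synchronicity of 0.62 at the transition state.

B: Now the energies. What is the convention?

A: For all that comes next, barriers are counted from the reactant as the data set optimised it on its own; unless something else is named they are given in electronic energy, in the gas phase, at B3LYP-D3/TZVP. The RGD1 data set gives the energies, at B3LYP-D3/TZVP; ours, on the set's geometries, are the bond orders and charges, at B3LYP-D3(BJ)/def2-SVP; the set assigned the saddle point to this reaction with a trained classifier, and it reports no path followed from it at a DFT level.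

B: How high is the climb?

A: The calculation gives a 78.4 kcal/mol barrier in electronic energy at B3LYP-D3/TZVP in the gas phase (above the reactant as the data set optimised it on its own).

B: How do the two sides compare?

A: The calculation gives a 17.8 kcal/mol reaction energy in electronic energy at B3LYP-D3/TZVP in the gas phase (between the molecules of the two sides, each as the data set optimised it on its own).

B: And the way back from the epoxide?

A: For that direction the calculation gives a reverse barrier in electronic energy at B3LYP-D3/TZVP in the gas phase (above the product as the data set optimised it on its own) that comes to 60.5 kcal/mol.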